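`C/[N:6]=[N+:3](\C)[N-:2]C(=O)CC#N.Cl[C:9]#[CH:8]>>C[N:6]1[N:3](C)[N:2](C(=O)CC#N)[CH:8]=[C:9]1Cl`

`C/[N:6]=[N+:3](\C)[N-:2]C(=O)CC#N.C[C:9]#[CH:8]>>C[N:6]1[N:3](C)[N:2](C(=O)CC#N)[CH:8]=[C:9]1C`

Each of the two reactions drawn here, read from left to right, is a 1,3-dipolar cycloaddition of an azimine to an alkyne.

Both the chloro member and the methyl member start from the same azimine, a chain of the three nitrogen atoms N6, N3 and N2. N6 carries a methyl group and is joined to N3 by a double bond. N3 carries the second methyl group and the formal positive charge. N2 carries the formal negative charge and the cyanoacetyl group, whose carbonyl carbon is bonded to N2 and whose methylene carbon bears the cyano group. The partner in each member is an alkyne with the triple bond C9-C8, and C8 bears a hydrogen atom. In both members two new bonds form, N6-C9 and N2-C8. No bond breaks outright: N6-N3 drops to a single bond, C9-C8 drops to a double bond, and the formal charges on N3 and N2 disappear. The one group that differs sits on C9, an atom at which a new bond forms: the chloro member has a chlorine atom there, the methyl member a methyl group. Each product is a neutral ring of five atoms, N6, N3, N2, C8 and C9, with the varied group on C9, next to N6, and the cyanoacetyl group on N2, next to C8.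

No structure is optimised anew in the solvent model: the geometries are the gas-phase ones; the zero of both barriers is the separated molecules; the kind of energy and the level stay the same throughout: electronic energy, at B3LYP-D3(BJ)/def2-SVP; a gap is called only where it is larger than 1.0 kcal/mol. The barriers in the gas phase are 5.9 kcal/mol for the chloro member and 7.9 kcal/mol for the methyl member: the chloro member has the lower barrier, by 2.0 kcal/mol. In a conductor-like polarizable continuum model of toluene one finds a barrier of 7.8 kcal/mol for the chloro member and of 9.9 kcal/mol for the methyl member: the chloro member has the lower barrier, by 2.1 kcal/mol. Going from the gas phase to the conductor-like model of toluene, the barrier of the chloro member moves by +1.9 kcal/mol, that of the methyl member by +2.0 kcal/mol; the gap between the two, counted as the methyl member's barrier less the chloro member's, changes from +2.0 kcal/mol to +2.1 kcal/mol, by 0.1 kcal/mol. Across 532 counted pairs of 359 reactions in this class, the same change of medium moves a barrier by 2.0 kcal/mol in the median and a pair's gap by 0.6 kcal/mol, sizes without sign; eight of ten gaps move by 1.2 kcal/mol or less; 355 of the pairs have a gap that is called in the gas phase: in the conductor-like model of toluene the order is kept in 325 of these, turned round in 2 and too close to call in 28; this pair is one of those counted. Turning to a further pair of the class, the gap in the conductor-like model of toluene is estimated as the gap in the gas phase, plus or minus 1.2 kcal/mol in eight cases of ten; a barrier by itself moves by 2.0 kcal/mol in the median, at least twice as far as a gap (0.6 kcal/mol); these numbers leave aside how near the continuum model comes to the truth. Here the gap moves by 0.1 kcal/mol, which is within the allowance of 1.2 kcal/mol; the chloro member has the lower barrier in the gas phase and in the conductor-like model of toluene alike: the order holds.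

How often such an estimate holds was counted on some computed cases of the class; for further cases it may hold less often.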